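In `Clc1ccccc1[C:8]1=[CH:4][CH2:9]O[CH2:1]1>>Clc1ccccc1-[c:8]1[cH:4][cH:9]o[cH:1]1.[H][H]`, the carbons that give up hydrogen, C9 and C1, each have the ring oxygen as a direct neighbour, and C1 has as its other ring neighbour C8, which bears a phenyl ring with a chlorine ortho to the point of attachment. As drawn, from left to right, this step is a loss of dihydrogen from a five-membered ring (a 1,4-elimination across the ring). The reactant, `Clc1ccccc1[C:8]1=[CH:4][CH2:9]O[CH2:1]1`, is a dihydrofuran: a ring of five atoms, one of them oxygen, with a double bond between C8 and C4, and C4 carries one hydrogen. C9 and C1 are methylene carbons; H9 is one of the two hydrogens on C9 and H1 one of the two on C1. C9 has C4 as its carbon neighbour, a carbon with no substituent beyond its hydrogen, whereas C1 has the aryl-bearing C8. On the product side stand two molecules: `Clc1ccccc1-[c:8]1[cH:4][cH:9]o[cH:1]1`, a furan with the chlorophenyl group on C8, and `[H][H]`, dihydrogen. The bond H9-H1 is new, joining the hydrogens taken from C9 and C1. H9-C9 breaks and C1-H1 breaks. In the furan ring written with localised bonds, C9-C4 rises to a double bond, C8-C1 rises to a double bond, and C4-C8 drops to a single bond.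

By reaction energy is meant the difference between the separate, relaxed molecules of the two sides; both levels are run on one set of geometries, from B3LYP-D3(BJ)/def2-SVP; electronic energies in the gas phase are used throughout. This step's reaction energy is 11.2 kcal/mol at B3LYP/def2-SVP and 12.8 kcal/mol at B3LYP-D3(BJ)/def2-SVP; that is a shift of +1.6 kcal/mol. In this class, with 210 steps counted, the shift has its median at +1.7 kcal/mol; +1.4 kcal/mol to +2.1 kcal/mol holds eight of ten; among those counted, this step lies inside that span. Given a further step of the class, add 1.7 kcal/mol to its reaction energy at B3LYP/def2-SVP to estimate the one at B3LYP-D3(BJ)/def2-SVP, usually to within 0.4 kcal/mol (how far the span above reaches from its median); such a margin covers the move from one level to the other and says nothing of the error left at the second. For this step the rule yields 11.2 kcal/mol plus 1.7 kcal/mol, that is 12.9 kcal/mol, against 12.8 kcal/mol at B3LYP-D3(BJ)/def2-SVP, a gap of 0.1 kcal/mol, inside the margin.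

How often such an estimate holds was counted on some computed cases of the class; for further cases it may hold less often.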